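The question: for the step `C[C-:3](C)/[NH+:4]=[C:6](/N)[N:8](C)[CH3:9]>>C[C:3](C)([NH:4]/[C:6](N)=[N:8]/C)[CH3:9]`, how high is the barrier, and what does its saddle point look like?

The forecaster could see the structures, the bonds that change, the level, the medium and the question; it could see no number of the calculation. The structures can be read as follows. In the drawn reactant, C3 carries a formal negative charge and two methyl groups, and it is bonded to N4, which carries a hydrogen and a formal positive charge. N4 is joined by a double bond to C6, and C6 also bears an amino group and N8. N8 carries two methyl groups, and one of them is C9. In the drawn product, C9 sits on C3, C3 bears three methyl groups, and no atom has a formal charge. C9-N8 breaks, C3-C9 forms, N4-C6 drops to a single bond, and C6-N8 rises to a double bond. C3-N4 is drawn single on both sides.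

The forecaster judged the separated charges of the reactant to be a high-energy arrangement. It expected a strongly exothermic step. It thought the short link through N4 and C6 would keep C3, C9 and N8 from lying on a straight line. It reasoned that this bent arrangement at C9 would raise the barrier. The forecaster argued that the large drive and the charge relief at N4 and N8 should help. The forecaster concluded with a single estimate for the barrier. For the geometry, the forecaster reasoned that making and breaking should be rather symmetric because the methyl group must pass through a planar-like arrangement. It expected C3-C9 to be somewhat longer than C9-N8 at the saddle point, given the strong drive. It guessed a central transition state overall.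

The calculation now takes up the same questions in turn. Turning to energies, energies are given in electronic energy at ωB97M-V/def2-TZVP//B3LYP-D3(BJ)/def2-SVP in the gas phase, unless something else is named, and a barrier is counted from the minimum at the reactant end of the path. The calculation assigns the whole step a reaction energy in electronic energy between the minima at the two ends of the path at ωB97M-V/def2-TZVP//B3LYP-D3(BJ)/def2-SVP in the gas phase that comes to -65.5 kcal/mol. For the climb itself, the barrier in electronic energy above the minimum at the reactant end of the path in the gas phase, always with the saddle point and the minima on both sides as optimised at B3LYP-D3(BJ)/def2-SVP, comes to 34.0 kcal/mol at B3LYP-D3(BJ)/def2-SVP, 35.1 kcal/mol at M06-2X/def2-TZVP and 33.3 kcal/mol at ωB97M-V/def2-TZVP. The blind forecast of 30.0 kcal/mol for the barrier in electronic energy above the minimum at the reactant end of the path at ωB97M-V/def2-TZVP//B3LYP-D3(BJ)/def2-SVP in the gas phase was 3.3 kcal/mol too low.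

Next comes the geometry, one bond at a time. The bond that forms has a C3-C9 distance of 1.54 Å at the product end of the path. The optimised saddle geometry has a C3-C9 distance of 2.37 Å at the transition state. The forecast of 2.15 Å for C3-C9 was 0.22 Å too short. The bond that breaks has a C9-N8 distance of 1.46 Å at the reactant end of the path. The same optimised geometry has a C9-N8 distance of 1.90 Å at the transition state. The forecast of 1.95 Å for C9-N8 was 0.05 Å too long, which counts as a hit.

What remains is the look of the saddle point, and that needs a measure of bonding. Here bond orders are Wiberg bond orders in the IAO basis and charges are IAO charges, at B3LYP-D3(BJ)/def2-SVP. The computed structure carries a C3-C9 bond order of 0.39 at the transition state and a C9-N8 bond order of 0.54. Along the link from C3 to N8 it carries a C3-N4 bond order of 1.08 and a C6-N8 bond order of 1.39. The carbon that moves has -0.27 e on C9 at the reactant end of the path, then -0.33 e on C9 at the transition state. The carbon that receives it has -0.01 e on C3 at the reactant end of the path, then -0.05 e on C3 at the transition state. The nitrogen that releases it has -0.24 e on N8 at the reactant end of the path, then -0.26 e on N8 at the transition state. Along the path the bonds change in one stage. C3-C9 has made 38% of its change in bond order at the transition state, and C9-N8 has made 47% of its change in bond order. The two forming and breaking bonds have made 42% of their change in bond order on average. The blind forecast that the transition state would be central holds: the saddle point is central.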